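Which bonds change in the reaction `c1ccc(-[c:2]2nc[cH:4][n:5][n:6]2)cc1.CC[C:7]#[CH:9]>>CC[c:7]1[c:2](-c2ccccc2)nc[cH:4][cH:9]1.[N:5]#[N:6]`, and how high is the barrier of this step? The triazine is a six-membered ring with three nitrogen atoms. A phenyl group sits on C2, whose ring neighbours are N6 and the ring nitrogen that carries no label. C4 bears a hydrogen, and its ring neighbours are N5 and a ring carbon that also bears a hydrogen. N5 and N6 are bonded to each other. In the alkyne, an ethyl group sits on C7, a hydrogen sits on C9, and a triple bond joins the two. As drawn, from left to right, this step is a Diels-Alder reaction of a triazine or pyridazine with an alkyne in which dinitrogen leaves in the same kinetic step. From the saddle point the path followed at this level leads down to the aromatic ring and dinitrogen and passes the bicyclic adduct's geometry without stopping at a minimum. C2 and C4 are three bonds apart along either side of the triazine ring, and the two alkyne carbons bridge them: C2-C7 forms at the phenyl-bearing carbon, and C4-C9 forms at the hydrogen-bearing one. On the nitrogen side, C2-N6 and N5-C4 break, which frees N5 and N6 as dinitrogen, `N#N`, with a triple bond between them; the alkyne's C7-C9 triple bond becomes an aromatic ring bond. The new ring in `CC[c:7]1[cH:9][cH:4]cn[c:2]1-c1ccccc1` is six-membered and holds one nitrogen atom. In it, C7 with its ethyl group is bonded to C2 with its phenyl group, and C9 and C4, each with its hydrogen, are bonded to each other. The two barriers are taken from the separated molecules; one level serves throughout, B3LYP-D3(BJ)/def2-SVP in the gas phase, for geometries and harmonic frequencies too; in this class two molecules meet at the saddle point. Zero-point energy is what a molecule's vibrations keep at absolute zero; a barrier takes in its change from starting point to saddle point. For this step the calculation gives 19.1 kcal/mol in electronic energy and 19.8 kcal/mol with zero-point energy: its correction is +0.7 kcal/mol. Among 40 steps of this class the correction runs from +0.4 kcal/mol to +1.1 kcal/mol in four cases of five, with +0.7 kcal/mol as its median; the step told here lies inside that range. On a further step of the class add 0.7 kcal/mol to the electronic barrier and keep a margin of 0.4 kcal/mol: that held in at least four of five counted steps. Checked on this step itself: 19.8 kcal/mol from the rule, 19.8 kcal/mol from the calculation, a distance of 0.0 kcal/mol, inside the margin.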